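`CC(=O)[C:4]#[N+:3][O-:1].C[C:5](c1c(F)c(F)c(F)c(F)c1F)=[O:8]`

The reaction as drawn carries an acetyl group on C4 and, on C5, a methyl group beside a pentafluorophenyl ring: `CC(=O)[C:4]#[N+:3][O-:1].C[C:5](c1c(F)c(F)c(F)c(F)c1F)=[O:8]>>CC(=O)[C:4]1=[N:3][O:1][C@:5](C)(c2c(F)c(F)c(F)c(F)c2F)[O:8]1`. C4 is the carbon end of the chain C4, N3, O1, with a triple bond from C4 to N3, a formal positive charge on N3 and a formal negative charge on O1. C5 is a ketone carbon, doubly bonded to O8. On the right-hand side the two molecules are joined in a five-membered ring of C4, N3, O1, C5 and O8, and the acetyl group stands outside that ring on C4. Two bonds form, C4-O8 and O1-C5. O8-C5 drops to a single bond, and C4-N3, triple on the left, is drawn double on the right. The step drawn here, read from left to right, is a 1,3-dipolar cycloaddition of a nitrile oxide to a carbonyl group. At the saddle point the reacting atoms form a ring of five atoms.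

The saddle point and the minima on both sides were optimised at B3LYP-D3(BJ)/def2-SVP, and every other level in this account is a single point on those geometries. How high is the saddle point, how much energy lies between the two sides, and how far do these numbers differ from level to level? Unless the sentence names something else, read every energy as electronic energy at B3LYP-D3(BJ)/def2-SVP in the gas phase and every barrier as measured from the separated molecules. The calculation gives a 7.1 kcal/mol barrier at B3LYP-D3(BJ)/def2-SVP in the gas phase, in electronic energy, above the separated molecules. For the step as a whole, the geometry's own level yields a reaction energy of -30.0 kcal/mol at B3LYP-D3(BJ)/def2-SVP in the gas phase, in electronic energy, between the separate, relaxed molecules of the two sides.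

What does PBE0-D3(BJ)/def2-TZVP give on those geometries? Its single point yields an 11.5 kcal/mol barrier at PBE0-D3(BJ)/def2-TZVP//B3LYP-D3(BJ)/def2-SVP in the gas phase, in electronic energy, above the separated molecules. For the two sides of the step there is a reaction energy of -33.2 kcal/mol at PBE0-D3(BJ)/def2-TZVP//B3LYP-D3(BJ)/def2-SVP in the gas phase, in electronic energy, between the separate, relaxed molecules of the two sides. How far does that barrier stand from the reference? With B3LYP-D3(BJ)/def2-SVP as the reference, PBE0-D3(BJ)/def2-TZVP//B3LYP-D3(BJ)/def2-SVP gives a barrier, counted from the separated molecules, that is 4.4 kcal/mol higher, in electronic energy in the gas phase.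

The same basis set serves at ωB97M-V/def2-TZVP. This single point comes to a 10.6 kcal/mol barrier at ωB97M-V/def2-TZVP//B3LYP-D3(BJ)/def2-SVP in the gas phase, in electronic energy, above the separated molecules. The two sides of the step are then separated by a reaction energy of -38.6 kcal/mol at ωB97M-V/def2-TZVP//B3LYP-D3(BJ)/def2-SVP in the gas phase, in electronic energy, between the separate, relaxed molecules of the two sides. Against the reference, the shift is this: with B3LYP-D3(BJ)/def2-SVP as the reference, ωB97M-V/def2-TZVP//B3LYP-D3(BJ)/def2-SVP gives a barrier, counted from the separated molecules, that is 3.5 kcal/mol higher, in electronic energy in the gas phase.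

What does ωB97X-D/def2-SVP give on those geometries? Here the saddle point stands at an 11.1 kcal/mol barrier at ωB97X-D/def2-SVP//B3LYP-D3(BJ)/def2-SVP in the gas phase, in electronic energy, above the separated molecules. For the step as a whole the calculation arrives at a reaction energy of -35.3 kcal/mol at ωB97X-D/def2-SVP//B3LYP-D3(BJ)/def2-SVP in the gas phase, in electronic energy, between the separate, relaxed molecules of the two sides. What remains is the shift of this barrier: with B3LYP-D3(BJ)/def2-SVP as the reference, ωB97X-D/def2-SVP//B3LYP-D3(BJ)/def2-SVP gives a barrier, counted from the separated molecules, that is 4.0 kcal/mol higher, in electronic energy in the gas phase.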